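`[NH:3]=[CH2:2].CO/[C:5](=[N:1]/C)[CH3:8]`

Two bonds have to be made and one has to be broken: C2-N1 forms, N3-H8 forms, and C8-H8 breaks. The partners are the small imine `C=N`, with labels `[NH:3]=[CH2:2]`, and the imidate `C/N=C(\C)OC`, with labels `CO/[C:5](=[N:1]/C)[CH3:8]`. In the imidate, N1 carries a methyl group and is doubly bonded to C5; C5 also carries a methoxy group and the methyl carbon C8, from which H8 departs. In the drawn structures the remaining changes can be read off directly. N1-C5 drops to a single bond. C5-C8 rises to a double bond. C2-N3 drops to a single bond. The product `[CH2:8]=[C:5](OC)[N:1](C)[CH2:2][NH2:3]` thus holds a terminal methylene group at C8, a tertiary nitrogen N1, and a primary amino group at N3 joined to N1 through the methylene carbon C2. Going round the reacting atoms gives N1, C2, N3, H8, C8 and C5, and at the saddle point these atoms form a ring of six. The saddle point and the minima on both sides of it were optimised at B3LYP-D3(BJ)/def2-SVP in the gas phase, and every other level enters as a single point on those geometries. How high is the barrier at the level of the geometries, and where does the number land when the level is changed? A convention is needed to begin with: what follows is electronic energy at B3LYP-D3(BJ)/def2-SVP in the gas phase wherever nothing else is named, with each barrier counted from the separated molecules. For the step itself the calculation gives a barrier of 28.3 kcal/mol in electronic energy above the separated molecules at B3LYP-D3(BJ)/def2-SVP in the gas phase. With the dispersion term left out, the calculation gives a barrier of 35.0 kcal/mol in electronic energy above the separated molecules at B3LYP/def2-SVP//B3LYP-D3(BJ)/def2-SVP in the gas phase. Next in the series, the calculation gives a barrier of 35.5 kcal/mol in electronic energy above the separated molecules at M06-2X/def2-TZVP//B3LYP-D3(BJ)/def2-SVP in the gas phase. For the remaining level the calculation gives a barrier of 37.0 kcal/mol in electronic energy above the separated molecules at ωB97M-V/def2-TZVP//B3LYP-D3(BJ)/def2-SVP in the gas phase. How far does each of these numbers stand from the one belonging to the geometries? According to the calculation, at B3LYP-D3(BJ)/def2-SVP, in electronic energy, the D3(BJ) dispersion term lowers the barrier, counted from the separated molecules, by 6.8 kcal/mol. Likewise, in electronic energy in the gas phase, the change from B3LYP-D3(BJ)/def2-SVP to M06-2X/def2-TZVP//B3LYP-D3(BJ)/def2-SVP raises the barrier, counted from the separated molecules, by 7.2 kcal/mol. Finally, in electronic energy in the gas phase, the change from B3LYP-D3(BJ)/def2-SVP to ωB97M-V/def2-TZVP//B3LYP-D3(BJ)/def2-SVP raises the barrier, counted from the separated molecules, by 8.7 kcal/mol.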